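Notes to self, one nitrone and one alkyne. Bonds to make and break in `COC(=O)C[N+:8](=[CH2:6])[O-:1].COC(=O)C[C:2]#[CH:3]>>COC(=O)C[N:8]1[CH2:6][C:2](CC(=O)OC)=[CH:3][O:1]1`: C6-C2 and O1-C3 are the two bonds that form, and no bond is drawn as breaking outright. C6-N8 drops to a single bond. C2-C3 is a triple bond in `C#CCC(=O)OC` and a double bond in `COC(=O)CC1=CON(CC(=O)OC)C1`.

The step drawn here, read from left to right, is a 1,3-dipolar cycloaddition of a nitrone to an alkyne.

Reading the partners: C6 is the methylene end of `[CH2:6]=[N+:8]([O-:1])CC(=O)OC` and O1 is its negatively charged oxygen. N8, between them, carries the formal positive charge and an arm that ends in an ester group. In `[CH:3]#[C:2]CC(=O)OC`, C3 is the terminal carbon with its hydrogen, and C2 carries the second ester arm. The ring drawn in the product holds five atoms: O1, N8, C6, C2 and C3. The product carries no formal charges.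

The saddle point and the minima on both sides were optimised at B3LYP-D3(BJ)/def2-SVP, and every other level here is a single point on those geometries. The level is B3LYP-D3(BJ)/def2-SVP in the gas phase, the energies are given in electronic energy and a barrier is counted from the separated molecules, unless something else is named.

Open questions for this step: how high is the saddle point above the two separated molecules, how much energy lies between the two sides, and how far do those numbers differ from level to level?

The geometry's own level comes first. The calculation finds a barrier that comes to 2.8 kcal/mol in electronic energy above the separated molecules at B3LYP-D3(BJ)/def2-SVP in the gas phase. Next to it goes a reaction energy that comes to -57.1 kcal/mol in electronic energy between the separate, relaxed molecules of the two sides at B3LYP-D3(BJ)/def2-SVP in the gas phase.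

Now the other levels, one functional after another and, within each, one basis set after another. The first of them keeps the geometry's basis set and leaves out the dispersion term. For that case the step has a barrier that comes to 12.6 kcal/mol in electronic energy above the separated molecules at B3LYP/def2-SVP//B3LYP-D3(BJ)/def2-SVP in the gas phase. Beside it stands a reaction energy that comes to -47.6 kcal/mol in electronic energy between the separate, relaxed molecules of the two sides at B3LYP/def2-SVP//B3LYP-D3(BJ)/def2-SVP in the gas phase. What does the dispersion term amount to for the barrier? At B3LYP-D3(BJ)/def2-SVP, in electronic energy, the D3(BJ) dispersion term lowers the barrier, counted from the separated molecules, by 9.8 kcal/mol.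

The second keeps the dispersion term and changes the basis set. With that change the step carries a barrier that comes to 9.2 kcal/mol in electronic energy above the separated molecules at B3LYP-D3(BJ)/def2-TZVP//B3LYP-D3(BJ)/def2-SVP in the gas phase. The two sides are then separated by a reaction energy that comes to -47.6 kcal/mol in electronic energy between the separate, relaxed molecules of the two sides at B3LYP-D3(BJ)/def2-TZVP//B3LYP-D3(BJ)/def2-SVP in the gas phase. How far is that barrier from the geometry's own level? In electronic energy in the gas phase, the change from B3LYP-D3(BJ)/def2-SVP to B3LYP-D3(BJ)/def2-TZVP//B3LYP-D3(BJ)/def2-SVP raises the barrier, counted from the separated molecules, by 6.4 kcal/mol.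

Then the other functional, with two basis sets. The first of the pair yields a barrier that comes to 8.8 kcal/mol in electronic energy above the separated molecules at M06-2X/6-311+G(d,p)//B3LYP-D3(BJ)/def2-SVP in the gas phase. Its entry for the whole step is a reaction energy that comes to -54.9 kcal/mol in electronic energy between the separate, relaxed molecules of the two sides at M06-2X/6-311+G(d,p)//B3LYP-D3(BJ)/def2-SVP in the gas phase. And the distance from the geometry's own level? In electronic energy in the gas phase, the change from B3LYP-D3(BJ)/def2-SVP to M06-2X/6-311+G(d,p)//B3LYP-D3(BJ)/def2-SVP raises the barrier, counted from the separated molecules, by 6.0 kcal/mol.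

The second of the pair closes the list, with a barrier that comes to 10.7 kcal/mol in electronic energy above the separated molecules at M06-2X/def2-TZVP//B3LYP-D3(BJ)/def2-SVP in the gas phase. For the whole step it yields a reaction energy that comes to -53.3 kcal/mol in electronic energy between the separate, relaxed molecules of the two sides at M06-2X/def2-TZVP//B3LYP-D3(BJ)/def2-SVP in the gas phase. One more time, the distance from the geometry's own level: in electronic energy in the gas phase, the change from B3LYP-D3(BJ)/def2-SVP to M06-2X/def2-TZVP//B3LYP-D3(BJ)/def2-SVP raises the barrier, counted from the separated molecules, by 7.9 kcal/mol.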